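When I get a step like this I look at what hangs on the reacting atoms, so here it is as drawn: `O=[S@@:2]1[O:3][CH2:6][CH:1]=[CH:7][C@H:4]1c1ccc(Cl)cc1>>O=[S:2]=[O:3].Clc1ccc(/[CH:4]=[CH:7]\[CH:1]=[CH2:6])cc1`. As drawn, from left to right, this step is a retro-hetero-Diels-Alder loss of sulfur dioxide from a sultine to a diene.

Take the sultine atom by atom. C4 carries the one carbon substituent of the ring, an aryl group: a benzene ring with a chlorine para to the point of attachment. C4 also holds one hydrogen, and its other two bonds go to S2 and C7. S2 carries a doubly bonded oxygen outside the ring and is joined to C4 and O3. C6 is a methylene, with two hydrogens, joined to O3 and C1. C1 and C7 hold one hydrogen each and are the two carbons of the ring's double bond. C7 is the neighbour of the aryl-bearing carbon, and C1 is the neighbour of the methylene.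

Going round, S2, O3, C6, C1, C7 and C4 make a six-membered ring. The drawing gives a defined configuration at S2 and at C4, and the products carry neither stereocentre.

Now the bond changes. Two bonds break: C4-S2 and C6-O3. The two differ as drawn: C4-S2 joins sulfur to the carbon with the aryl group, and C6-O3 joins the ring oxygen to the methylene. Once both are gone, the one molecule has become two. S2 leaves with O3 and its doubly bonded oxygen as sulfur dioxide, and O3-S2 rises to a double bond. The four carbons C4, C7, C1 and C6 stay joined as a chain and make up the diene. In that chain C4-C7 rises to a double bond, C1-C6 rises to a double bond, and C7-C1 drops to a single bond. The diene keeps the aryl group on C4 at one end and has the methylene C6 at the other.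

At the saddle point the reacting atoms form a ring of six atoms, and the shape is endo.

At B3LYP-D3(BJ)/def2-SVP in the gas phase: electronic energies, counted from the minimum at the reactant end of the path; a bond's progress is the share made of its change in Wiberg bond order between the path's two ends. This step's barrier is 22.6 kcal/mol and its reaction energy +9.4 kcal/mol. At the saddle point C4-S2 measures 2.39 Å (bond order 0.34) and C6-O3 measures 1.91 Å (bond order 0.44). 57%: so far, on the mean, the two breaking bonds have come at the saddle point; over 276 steps of the class, computed alike, the median is 55%, and the middle eight tenths run from 53% to 57%: this step lies at the upper edge of that span, within a point of its end. These steps split at their median reaction energy, +7.3 kcal/mol: the less uphill half has its saddle points at a median of 54%, the other half at 56%: in this class the bonds have come less far at the saddle points of the less uphill steps; this step is of the more uphill half. Beside two other classes computed alike, from the most downhill on, each with its median reaction energy and the median of how far the bonds have come at its saddle points: 204 steps of the kind a 1,3-dipolar cycloaddition of an azide to an alkyne: -66.6 kcal/mol, 22%; 35 steps of the kind a haloboration of an alkyne, boron and the halogen adding to one side over four centres: -12.2 kcal/mol, 41%; this step's own class, 276 steps: +7.3 kcal/mol, 55%. In this step's class the bonds have come within 2 points of the class's median in eight of ten or more of the steps: so much to allow for on a next step of the class; less far the less uphill that next step is.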